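The reactant `[H]/[N:9]=[C:8]1/[CH:7]=[C:1](N)N[C:4]1=C` is a five-membered ring built from one nitrogen and four carbons. C1 carries an amino group and is joined to the ring nitrogen and to C7. C4, on the other side of that nitrogen, bears an exocyclic methylene group and is joined to C8. C8 carries the exocyclic imine nitrogen N9 and is also joined to C7. The product `C=[C:4]1N[C:1]1(N)[CH:7]=[C:8]=[NH:9]` keeps the ring nitrogen between C1 and C4 and adds a direct link between these two carbons, so a three-membered ring results. C7, C8 and N9 then hang from C1 as a cumulated chain. In terms of bonds, C1-C4 forms and C4-C8 breaks. C1-C7 drops to a single bond, and C8-C7 rises to a double bond. At the saddle point the reacting atoms form a ring of four atoms.

From the structures alone one would expect a costly rearrangement. The forecaster reasoned that a conjugated ring would be given up for a small ring and a cumulated chain. It reasoned that the amino group would end on a saturated carbon and would no longer conjugate. A transition state close to the product in character was therefore expected. The forecaster argued that C4 would have to let go of C8 so that it could swing toward C1. It thought that the amino group and the imine nitrogen could help but should not make up for the cost. A single passage without an intermediate was expected, over one barrier for which the forecaster also guessed a value.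

Two conventions come ahead of the numbers: the bond orders are of Wiberg's kind, in the IAO basis, and what follows is electronic energy at B3LYP-D3(BJ)/def2-SVP in the gas phase wherever nothing else is named, with each barrier counted from the minimum at the reactant end of the path. The place to look near the reactant end is the pair of distances from C4 to its old and its new partner: at 26% of the stretch of the path in which the bonds change the electronic energy at B3LYP-D3(BJ)/def2-SVP in the gas phase is 57.0 kcal/mol above the minimum at the reactant end of the path, with C1-C4 at 2.22 Å (bond order 0.02), C4-C8 at 2.09 Å (0.67). What stands between this point and the product end is the top of the path. In the calculation, the transition state comes at 68% of the stretch of the path in which the bonds change. The climb to it comes out as a barrier of 91.7 kcal/mol in electronic energy above the minimum at the reactant end of the path at B3LYP-D3(BJ)/def2-SVP in the gas phase. A single-point energy on the same geometry yields a barrier of 92.5 kcal/mol in electronic energy above the minimum at the reactant end of the path at ωB97M-V/def2-TZVP//B3LYP-D3(BJ)/def2-SVP in the gas phase. On the height, the blind forecast of 55.0 kcal/mol for the barrier in electronic energy above the minimum at the reactant end of the path at B3LYP-D3(BJ)/def2-SVP in the gas phase lies 36.7 kcal/mol under the calculated value. The blind forecast that the transition state would be late holds: judged by how far the bond changes have come, the transition state is late.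

The next question is how the two bonds at C4 share the stretch. For the old bond, C4-C8 reaches half of its change at 40% of the stretch of the path in which the bonds change. For the new one, C1-C4 reaches half of its change at 72% of that stretch. As for the sequence, the blind forecast that C4-C8 would change before C1-C4 along the path holds: along the path C4-C8 changes before C1-C4. The same two distances can then be inspected close to the product end, where the three-membered ring is to be found: at 98% of the stretch of the path in which the bonds change the electronic energy at B3LYP-D3(BJ)/def2-SVP in the gas phase is 74.2 kcal/mol above the minimum at the reactant end of the path, with C1-C4 at 1.61 Å (bond order 0.85), C4-C8 at 2.80 Å (0.01). What remains is the profile as a whole, and here the blind forecast that the path would run in one stage holds: the path runs in one stage.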